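Reading the drawing `CC(=O)/[C:8](C)=[S+:2]/[O-:3].CS[CH:5]=[CH2:4]>>CS[C@H:5]1[C@@:8](C)(C(C)=O)[S:2][O:3][CH2:4]1`, the two bonds to make are C8-C5 and O3-C4. C8-S2 drops to a single bond, and C5-C4 drops to a single bond. The step drawn here, read from left to right, is a 1,3-dipolar cycloaddition of a sulfine (a thiocarbonyl oxide) to an alkene. This sulfine has two forms, and this step starts from the one with the larger group on carbon across from the oxygen; its barrier and reaction energy count from that form alone. Partner A is `CC(=O)/[C:8](C)=[S+:2]/[O-:3]`, which bears S2, O3 and C8, and partner B is `[CH2:4]=[CH:5]SC`, which bears C4 and C5.

Now look at what sits on the reacting atoms. C8 carries a methyl group and an acetyl group, and C5 carries a hydrogen and the methylthio group, while C4 is a plain methylene end. In the drawing, S2 bears the formal positive charge and O3 the formal negative one. C8, S2, O3, C4 and C5 end up in one five-membered ring. That leaves a few plain questions for a chemist planning this reaction. How long are the two new bonds at the transition state, and does one carbon end run at a different pace from the other? Which partner hands over electrons? What does it cost to bend each partner into shape? How high is the climb, and where does the step end?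

The saddle point in the calculation is the endo one, and the optimised structure has C8-C5 at 2.40 Å and O3-C4 at 1.92 Å at the transition state, along with a single imaginary frequency of 482i cm-1. The bond orders are of Wiberg's kind, in the IAO basis and the charges are IAO charges, at B3LYP-D3(BJ)/def2-SVP. How far has each new bond come? C8-C5 has made 32% of its change in bond order at the transition state, and O3-C4 has made 48% of its change in bond order. The bond order of C8-C5 at the transition state, 0.30, is smaller than that of O3-C4, 0.47. The bonds already present in the partners come out with a bond order of 1.22 for C8-S2 at the transition state, a bond order of 1.42 for C5-C4 and a bond order of 1.09 for S2-O3. Where does that put the transition state along the path? The two forming bonds have made 40% of their change in bond order on average, and the saddle point is central. Along the path the bonds change in one stage.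

Next, the flow of electrons. The gap from the HOMO of partner A to the LUMO of partner B at B3LYP-D3(BJ)/def2-SVP, 7.3 eV, is larger than the gap from the HOMO of partner B to the LUMO of partner A at B3LYP-D3(BJ)/def2-SVP, 2.7 eV. In the computed structure, partner B has given up 0.20 e of charge at the transition state, and partner A has taken up 0.20 e of charge at the transition state.

Now for the costs. Unless something else is named, an energy here is a free energy (harmonic, 1 M) at ωB97M-V/def2-TZVP on geometries from B3LYP-D3(BJ)/def2-SVP in the gas phase and a barrier is counted from the complex of the two partners. For bending the two molecules, the electronic distortion energy of partner B at B3LYP-D3(BJ)/def2-SVP in the gas phase, 10.2 kcal/mol, is smaller than that of partner A, 18.2 kcal/mol. Once bent, the two partners meet with an electronic interaction energy of -18.3 kcal/mol between the two distorted partners at the transition state at B3LYP-D3(BJ)/def2-SVP in the gas phase.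

The climb itself comes out as a barrier of 34.4 kcal/mol above the complex of the two partners, in free energy (harmonic, 1 M) at ωB97M-V/def2-TZVP//B3LYP-D3(BJ)/def2-SVP in the gas phase. The path finishes at the ring product, with a reaction energy of -15.4 kcal/mol between the minima at the two ends of the path, in free energy (harmonic, 1 M) at ωB97M-V/def2-TZVP//B3LYP-D3(BJ)/def2-SVP in the gas phase.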